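What sits on the reacting atoms can be read from the drawing: `O=[c:3]1[o:2][n:8][c:1](-[c:4]2ccc(-c3ccncc3)nc2)[o:9]1>>O=[C:3]=[O:2].c1cc(-c2cc[c:4]([N:8]=[C:1]=[O:9])cn2)ccn1`. C3 carries a carbonyl oxygen and is joined to O2 and O9. O2 is bound to N8, and N8 to C1. C1 is bound to O9 and to C4, a carbon of a pyridine ring that carries a second pyridine ring. The five-membered ring of the reactant holds two carbons, two oxygens and one nitrogen.

What has to change for the products to appear? C4-N8 is a new bond, while C4-C1, N8-O2 and C3-O9 break. C4 thus trades C1 for N8. C1-O9 rises to a double bond, and so does O2-C3. As drawn, from left to right, this step is a loss of carbon dioxide from a dioxazolone to an isocyanate (the Lossen type).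

A barrier quoted bare leaves open what was counted, and a sceptic wants that settled. How high does the saddle point of this step stand? From which minimum is that height taken? Does the number stay put when the same geometries go to other levels?

Unless something else is named, an energy here is an electronic energy at ωB97M-V/def2-TZVP on geometries from B3LYP-D3(BJ)/def2-SVP in the gas phase, and a barrier is counted from the reactant at its lowest located minimum. For the step as drawn, the calculation finds a barrier in electronic energy above the reactant at its lowest located minimum at ωB97M-V/def2-TZVP//B3LYP-D3(BJ)/def2-SVP in the gas phase that comes to 44.9 kcal/mol.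

Now the zero has to be examined. One molecule enters, so there are no two partners to count from. Does the path offer another place to count from? Taken from there, the same saddle point has a barrier in electronic energy above the minimum at the reactant end of the path at ωB97M-V/def2-TZVP//B3LYP-D3(BJ)/def2-SVP in the gas phase that comes to 45.0 kcal/mol.

What do other levels make of the same geometries? The barrier in electronic energy above the reactant at its lowest located minimum in the gas phase, always with the saddle point and the minima on both sides as optimised at B3LYP-D3(BJ)/def2-SVP, comes to 42.3 kcal/mol at B3LYP-D3(BJ)/def2-SVP, 41.2 kcal/mol at B3LYP-D3(BJ)/6-31G(d), 47.1 kcal/mol at M06-2X/6-311+G(d,p), 52.7 kcal/mol at M06-2X/6-31G(d) and 44.9 kcal/mol at ωB97M-V/def2-TZVP. How far does a given level stand from the one that produced the geometries? Going from B3LYP-D3(BJ)/def2-SVP to M06-2X/6-311+G(d,p)//B3LYP-D3(BJ)/def2-SVP, in electronic energy in the gas phase, raises the barrier, counted from the reactant at its lowest located minimum, by 4.8 kcal/mol. In the same reckoning, going from B3LYP-D3(BJ)/def2-SVP to M06-2X/6-31G(d)//B3LYP-D3(BJ)/def2-SVP, in electronic energy in the gas phase, raises the barrier, counted from the reactant at its lowest located minimum, by 10.5 kcal/mol.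

One question remains: where does the step lead? It ends at `O=C=O` and `[O:9]=[C:1]=[N:8][c:4]1ccc(-c2ccncc2)nc1`, with N8 now bound to C4 and C1 bound to N8 and O9. The step has a reaction energy of -41.5 kcal/mol in electronic energy between the minima at the two ends of the path at ωB97M-V/def2-TZVP//B3LYP-D3(BJ)/def2-SVP in the gas phase. The path shows a reaction energy of -46.7 kcal/mol in electronic energy between the minima at the two ends of the path at B3LYP-D3(BJ)/def2-SVP in the gas phase.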